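`C/[N:9]=[C:2](\C1CC1)[O:5][C:7](C)=O>>C[N:9]([C:2](C1CC1)=[O:5])[C:7](C)=O`

`C/[N:9]=[C:2](\c1ccc(C#N)cc1)[O:5][C:7](C)=O>>C[N:9]([C:2](c1ccc(C#N)cc1)=[O:5])[C:7](C)=O`

Read from left to right, both reactions drawn here are of one class: each is a Mumm rearrangement.

The single change between the two structures is the group on C2: a cyclopropyl group in the cyclopropyl member, a 4-cyanophenyl group in the 4-cyanophenyl member. A cyclopropyl group is a three-membered carbon ring. A 4-cyanophenyl group is a benzene ring with a cyano group opposite its point of attachment. Everything else in the drawing is common to both members. Each reactant is an isoimide: C2 is joined by a double bond to N9, which carries a methyl group, and by a single bond to O5, which carries an acetyl group through its carbonyl carbon C7. In both reactions the acetyl group passes from oxygen to nitrogen. N9-C7 forms and O5-C7 breaks. C2-O5 rises to a double bond, and C2-N9 drops to a single bond. The varied group is attached to C2 directly, through one of its ring carbons, and that link is drawn single on both sides of the reaction. C2 itself is an end of neither N9-C7 nor O5-C7; it stands next to N9 and O5, the atoms that gain and lose the acetyl group. Each product is an imide: N9 carries the methyl group and two carbonyl groups, that of the acetyl group at C7 and that of C2 with O5, and the varied group stays on C2.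

A barrier means, for both members, the height above the reactant at its lowest located minimum; the barriers are given at B3LYP-D3(BJ)/def2-SVP, in the gas phase, all of them; gaps of 1.0 kcal/mol or less are left uncalled; one set of geometries, from B3LYP-D3(BJ)/def2-SVP, serves both kinds of energy, and the harmonic frequencies come from there too; 298.15 K and 1 atm, ideal gas, are the conditions of the free energies.

The cyclopropyl member's barrier stands at 16.4 kcal/mol and the 4-cyanophenyl member's at 17.8 kcal/mol in electronic energy; the cyclopropyl member's is the lower by 1.4 kcal/mol.

In free energy one finds a barrier of 17.0 kcal/mol for the cyclopropyl member and of 18.3 kcal/mol for the 4-cyanophenyl member; the gap is 1.3 kcal/mol, and the lower barrier is the cyclopropyl member's.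

With the change of the kind of energy the cyclopropyl member's barrier moves by +0.6 kcal/mol and the 4-cyanophenyl member's by +0.5 kcal/mol; the gap, the 4-cyanophenyl member's barrier less the cyclopropyl member's, goes from +1.4 kcal/mol to +1.3 kcal/mol: a move of 0.1 kcal/mol.

Across 141 counted pairs of 117 reactions in this class, a barrier's move has a median size of 0.3 kcal/mol, a gap's move one of 0.3 kcal/mol, and eight of ten gaps move by no more than 0.6 kcal/mol; 74 of the pairs have a gap that is called in electronic energy: in free energy the order is kept in 69 of these, turned round in none and too close to call in 5; this pair is one of those counted.

If a further pair of this class is in question, take the gap in electronic energy as the estimate of the gap in free energy, usually to within 0.6 kcal/mol; a barrier by itself moves by 0.3 kcal/mol in the median, no further than a gap (0.3 kcal/mol); none of these numbers says how accurate the harmonic treatment is.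

Worked on this pair: a move of 0.1 kcal/mol, within the allowance of 0.6 kcal/mol; the pair's order holds: the cyclopropyl member has the lower barrier in electronic energy and in free energy.

How often such an estimate holds was counted on some computed cases of the class; for further cases it may hold less often.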